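Notes to self on one cycloaddition step. Start with the drawing: `C/[CH:7]=[N+:6](/C)[O-:4].C[C:5]([N+](=O)[O-])=[CH2:9]>>C[C@H:7]1[N:6](C)[O:4][CH2:9][C@@:5]1(C)[N+](=O)[O-]`. In the left-hand molecule, C7 carries a methyl group and one hydrogen and is double-bonded to N6. N6 carries a methyl group of its own and is also bonded to O4. N6 is drawn with a formal plus charge and O4 with a formal minus charge. The three-atom unit C7, N6, O4 therefore has a carbon end and an oxygen end, and those two ends are the atoms that take on new bonds. In the right-hand alkene, C5 carries a methyl group and a nitro group and is double-bonded to C9. C9 is a plain methylene end with two hydrogens, so both substituents of this double bond stand on C5. The nitro group is drawn the same on both sides of the arrow.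

Which atoms pair up? The labels in the product answer that: C7 is bonded to C5, and O4 is bonded to C9. So the substituted alkene carbon ends up on the carbon end of the three-atom unit, and the methylene end ends up on oxygen. Reading round the product, the ring runs C7, N6, O4, C9, C5 and back to C7, a five-membered ring with nitrogen and oxygen adjacent. N6 keeps its methyl group, and N6 and O4 are both neutral as drawn in the product. C7 now bears a methyl group, a hydrogen, N6 and C5. C5 bears a methyl group, the nitro group, C7 and C9. That makes C7 and C5 the two stereocentres of the product. At the transition state the reacting atoms form a ring of five atoms, and the shape is exo.

Energies are electronic, at B3LYP-D3(BJ)/def2-SVP; the barrier is counted from the complex of the two partners; each number in a solvent rests on single points at the gas-phase geometries and is set against the gas phase; 0.5 kcal/mol or less counts as about the same. The calculation gives this step a barrier of 15.2 kcal/mol in the gas phase. For acetonitrile, the conductor-like model lowers the barrier by 0.7 kcal/mol; SMD lowers it by 1.0 kcal/mol. For toluene, the conductor-like model lowers the barrier by 0.3 kcal/mol; SMD lowers it by 0.1 kcal/mol: both count as about the same as in the gas phase. In the conductor-like model the barrier comes out about the same in acetonitrile and in toluene: 0.4 kcal/mol apart. Charges are IAO charges. The labelled atoms are C7, N6 and O4 of the three-atom unit and C5 and C9 of the alkene; at them the new bonds C7-C5 and O4-C9 form, and C7-N6 and C5-C9 each drop to a single bond. Signs aside, the labelled atoms bear 0.36 e less charge at the transition state than at the reactant end of the path. In every 100 steps computed alike whose labelled atoms bear over 0.10 e less charge, signs aside, at the transition state, acetonitrile in the conductor-like model lowers the barrier in 31, raises it in 33 and leaves it about the same in 36: this step belongs to the 31 with the lower barrier; in SMD acetonitrile lowers this step's barrier.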